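Look at the structures as drawn, and at the groups on and next to the reacting atoms: `COC(OC)[CH2:7][OH:5].C[C:8](C(F)(F)F)=[O:2]>>COC(OC)[CH:7]=[O:5].C[C@H:8](C(F)(F)F)[OH:2]`. The step drawn here, read from left to right, is an uncatalysed transfer of two hydrogens from an alcohol to a carbonyl group.

Which molecule gives up the hydrogens? On the left stands a two-carbon alcohol. Its carbon C7 is a methylene carbon: it bears the hydroxyl oxygen O5, with H5 on that oxygen, then the hydrogen H7, a second hydrogen that stays in place, and one neighbouring carbon. That neighbour carries two methoxy groups and a hydrogen of its own. It is an acetal carbon, and none of its bonds stands among those that change.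

And the partner? You are looking at a ketone. Its carbonyl carbon C8 is double-bonded to O2 and also bears a methyl group and a trifluoromethyl group. Neither C8 nor O2 carries a hydrogen as drawn.

What has to change between left and right? Two bonds break: H7-C7 and O5-H5. Two bonds form: H7-C8 and H5-O2. You can read H7 as passing from carbon to carbon, and H5 as passing from oxygen to oxygen. C7-O5 rises to a double bond, and C8-O2 drops to a single bond. All of this belongs to the same step.

What do you have on the right? The alcohol has become an aldehyde, with C7 bearing O5 as its carbonyl oxygen. C8 now bears the former H7 and a hydroxyl group, beside its methyl and trifluoromethyl groups: four different groups, drawn as one configuration.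

Counted from the separated molecules: electronic energies, gas phase, geometries from B3LYP-D3(BJ)/def2-SVP throughout. Between B3LYP/def2-SVP and B3LYP-D3(BJ)/def2-SVP this step's barrier moves by -6.8 kcal/mol: from 25.6 kcal/mol to 18.8 kcal/mol. In its class, 38 steps computed alike, the same change comes to -4.9 kcal/mol in the median and to between -7.0 kcal/mol and -4.0 kcal/mol in eight of ten: this step lies inside that span. What to allow for on a next step of this class computed alike: 2.1 kcal/mol around the barrier at B3LYP/def2-SVP with the class's median added, as in eight of ten or more of these steps. Tried on this step: 20.7 kcal/mol expected, 18.8 kcal/mol found at B3LYP-D3(BJ)/def2-SVP: off by 1.9 kcal/mol, inside the allowance. With the geometries unchanged, a better level, ωB97M-V/def2-TZVP, gives this step a barrier of 28.8 kcal/mol.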